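What would somebody think on seeing only the drawn structures? The forecaster pictured a single cyclic exchange among four atoms with no outside help. The reactant is `C[CH2:1][NH:9]C[C:6](=O)[NH:8]O`, and the products are `O=[C:6]1C[NH:9]1` and `C[CH2:1][NH:8]O`. Read off the drawing, four bonds change. N9-C6 forms and gives a three-membered ring. C1-N8 forms as well. C1-N9 breaks, and N8-C6 breaks. The reacting atoms C1, N9, C6 and N8 make a ring of four at the saddle point.

What did the forecaster make of the cost? The forecaster reasoned that the amide bond at C6 draws stability from the lone pair of N8 next to the carbonyl group, so that loosening it should be paid for before the new ring could give anything back. It reasoned that a three-membered ring holding a carbonyl group would return little for the bond that closes it. The forecaster pictured C1 bound to both nitrogens at once, and it thought that such a front-side displacement at a saturated carbon would leave the orbitals badly aligned. In the forecaster's view the hydroxyl group on N8 and the methyl group on C1 would ease things only slightly. From these reasons it expected a high barrier. The forecaster argued that the products should lie high above the reactant, and it concluded that the transition state would be late. Both breaking bonds were expected to be substantially stretched there.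

What has to be known before any number can be weighed? Whose numbers they are and how they are defined. Bond orders and charges are ours, at B3LYP-D3(BJ)/def2-SVP on the geometries of the RGD1 data set; the energies are that set's own, at B3LYP-D3/TZVP; the set assigned the saddle point to this reaction with a trained classifier, and it reports no path followed from it at a DFT level. On the conventions: the level is B3LYP-D3/TZVP in the gas phase and the energies are given in electronic energy, unless something else is named; a barrier is counted from the reactant as the data set optimised it on its own. On the two quantities used for the bonds: by bond order is meant the Wiberg bond order in the IAO basis, by charge the IAO charge, at B3LYP-D3(BJ)/def2-SVP on the data set's geometries.

How long are the four changing bonds at the saddle point? The calculation gives lengths of 2.29 Å for C1-N8 and 1.59 Å for N9-C6 and 2.27 Å for C1-N9 and 1.49 Å for N8-C6 at the transition state. How do the two breaking bonds stand against each other? On their lengths, N8-C6 at the transition state, 1.49 Å, is shorter than C1-N9, 2.27 Å, and on their strength, the bond order of N8-C6 at the transition state, 0.86, is larger than that of C1-N9, 0.36. And the two forming bonds? Here the bond order of C1-N8 at the transition state, 0.35, is smaller than that of N9-C6, 0.68.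

How far has each bond changed between the reactant picture and the product picture? For the breaking pair, C1-N9 stands at 65% of its change in bond order at the transition state, and N8-C6 stands at 31% of its change in bond order. For the forming pair, N9-C6 stands at 57% of its change in bond order, and C1-N8 stands at 34% of its change in bond order. Over the whole set, the four forming and breaking bonds have made 47% of their change in bond order on average. The calculation also gives a synchronicity of 0.79 at the transition state.

How high is the saddle point? The calculation gives a barrier in electronic energy at B3LYP-D3/TZVP in the gas phase (above the reactant as the data set optimised it on its own) that comes to 114.6 kcal/mol. Where do the two products lie? The calculation gives a reaction energy in electronic energy at B3LYP-D3/TZVP in the gas phase (between the molecules of the two sides, each as the data set optimised it on its own) that comes to 48.7 kcal/mol. What is left for the way back? The calculation gives a reverse barrier in electronic energy at B3LYP-D3/TZVP in the gas phase (above the separate products, each as the data set optimised it on its own) that comes to 65.9 kcal/mol.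

Now the verdicts, item by item. On the ethyl carbon and the amine nitrogen: the blind forecast of 2.05 Å for C1-N9 at the transition state came out 0.22 Å too short. On the amide bond: the forecast of 1.95 Å for N8-C6 came out 0.46 Å too long. On the look of the saddle point: the blind forecast that the transition state would be late does not hold: this is a central transition state. On the height: the blind forecast of 70.0 kcal/mol for the barrier in electronic energy at B3LYP-D3/TZVP in the gas phase (above the reactant as the data set optimised it on its own) came out 44.6 kcal/mol too low.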